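Start with the drawing of `CO[C:2](=[CH2:9])[O:4][CH2:3]/[CH:8]=[CH:6]/c1ccco1`. C2 carries a methoxy group and a second oxygen, O4, and it is doubly bonded to the methylene end C9. O4 links to the methylene C3. C3 is joined to C8, and C8 is doubly bonded to C6, which carries the furan ring. That gives a chain of six reacting atoms, C9, C2, O4, C3, C8 and C6, with a double bond at each end.

The whole change is `CO[C:2](=[CH2:9])[O:4][CH2:3]/[CH:8]=[CH:6]/c1ccco1>>CO[C:2]([CH2:9][C@H:6](c1ccco1)[CH:8]=[CH2:3])=[O:4]`. C9-C6 forms and O4-C3 breaks. C2-O4 rises to a double bond and C3-C8 rises to a double bond, while C9-C2 drops to a single bond and C8-C6 drops to a single bond. What comes out is a methyl ester with a vinyl group and the furan ring on C6.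

Both paths make and break exactly these bonds, and in both the reacting atoms form a ring of six atoms at the transition state. They part in name and shape: one goes through a boat, the other through a chair. The boat path ends at `[CH2:3]=[CH:8][C@H:6]([CH2:9][C:2](=[O:4])OC)c1ccco1` and the chair path at `[CH2:3]=[CH:8][C@@H:6]([CH2:9][C:2](=[O:4])OC)c1ccco1`; the two drawings are mirror images, but the reactant is achiral and each path gives both enantiomers.

From the structures, the forecaster reasoned that nothing here would push the system toward a boat. It reasoned that a chair would stagger the two three-atom halves, while a boat would force eclipsing and a contact between the central atoms. The forecaster thought that the trans furan ring could sit pseudoequatorially in the chair. The forecaster pictured that ring in a boat brought close to the methoxy group. The forecaster expected that the chair transition state would lie clearly below the boat. It judged that the gap would be of the kind seen in open-chain systems with one substituent on the attacked end.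

Energies are given in electronic energy at ωB97M-V/def2-TZVP//B3LYP-D3(BJ)/def2-SVP in the gas phase, unless something else is named, and a barrier is counted from the reactant at its lowest located minimum. As to the two barriers, the blind forecast that the chair path would have the lower barrier holds: the barrier in electronic energy above the reactant at its lowest located minimum at ωB97M-V/def2-TZVP//B3LYP-D3(BJ)/def2-SVP in the gas phase on the chair path, 25.8 kcal/mol, is lower than that on the boat path, 27.5 kcal/mol. The blind forecast of 3.0 kcal/mol for the gap by which the chair path would lie below the other, both barriers taken in electronic energy above the reactant at its lowest located minimum at ωB97M-V/def2-TZVP//B3LYP-D3(BJ)/def2-SVP in the gas phase, came out 1.3 kcal/mol too large, which counts as a hit.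

In the calculation, the barrier in electronic energy above the reactant at its lowest located minimum at ωB97M-V/def2-TZVP//B3LYP-D3(BJ)/def2-SVP in the gas phase of the chair path lies 1.7 kcal/mol below that of the boat path. On these barriers, the chair path is favoured over the boat path, of the paths computed. Beside them stands a second pair of barriers: the barrier in electronic energy above the reactant at its lowest located minimum at B3LYP-D3(BJ)/def2-SVP in the gas phase on the chair path, 20.3 kcal/mol, is lower than that on the boat path, 21.6 kcal/mol.

Both paths run on to their products, and the boat path comes to a reaction energy on the boat path of -30.7 kcal/mol in electronic energy between the separate, relaxed molecules of the two sides at ωB97M-V/def2-TZVP//B3LYP-D3(BJ)/def2-SVP in the gas phase. The chair path ends at a reaction energy on the chair path of -31.7 kcal/mol in electronic energy between the separate, relaxed molecules of the two sides at ωB97M-V/def2-TZVP//B3LYP-D3(BJ)/def2-SVP in the gas phase. Enantiomers are equal in energy, so the gap between these reaction energies can only come from the conformers computed.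

Now the saddle points themselves. Bond orders are Wiberg bond orders in the IAO basis, at B3LYP-D3(BJ)/def2-SVP. The boat structure has C9-C6 at 2.64 Å and O4-C3 at 1.93 Å at the boat transition state, and the chair structure has C9-C6 at 2.55 Å and O4-C3 at 1.92 Å at the chair transition state. How far along the way from reactant to product do they stand? The transition state is early in both paths. The two paths are about the same in the O4-C3 distance and the mean share of their change in bond order that the two forming and breaking bonds have made, all at the transition state.

Within each structure the two bonds can be set against each other. At the boat transition state, C9-C6 is less advanced than O4-C3. For the other path, O4-C3 is further along than C9-C6 at the chair transition state. The paths part on synchronicity: the synchronicity at the boat transition state, 0.52, is smaller than that at the chair transition state, 0.59.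

Does the C9-C6 distance at the transition state go along with the barrier here?

In this pair the lower barrier in electronic energy above the reactant at its lowest located minimum at ωB97M-V/def2-TZVP//B3LYP-D3(BJ)/def2-SVP in the gas phase goes with the shorter C9-C6 distance at the transition state.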